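The forecaster could see two drawn structures, the list of bonds that change, and the method to be used; it could see no energy, no length and no orbital level. To name the players: partner A is `COC(=O)[C:9](C#N)=[N+:7]=[N-:2]`, which bears N2, N7 and C9, and partner B is `[CH2:4]=[CH:3]OC(C)=O`, which bears C3 and C4. On the drawing, C9 carries a methyl ester group and a cyano group next to the two nitrogens N7 and N2. In the other molecule, C3 carries the acetoxy group and C4 is a plain methylene end. C9-C3 forms and N2-C4 forms, so a ring of five atoms closes, made of C9, N7, N2, C4 and C3, with the ester, the cyano group and the acetoxy group left hanging on its carbon side.

From these drawings alone, the forecaster reasoned that the ester and cyano groups would leave the diazo compound short of electrons, with a low empty orbital. It thought that the acetoxy group should push electron density toward C4. The forecaster concluded that the filled orbital of the alkene and the empty orbital of the diazo compound would do the main work. It expected the largest shares of these orbitals to sit on N2 and on C4, so that N2-C4 should be the tighter contact at the saddle point. C9-C3 was expected to stay the longer contact, joining two substituted carbons. On the energy side, the forecaster judged the two molecules a well-matched pair, so the electronic part of the barrier should be small. It assumed that the free energy cost would come mainly from two free molecules becoming one. Finally, the forecaster argued that two new single bonds should make the reaction strongly exothermic, so the transition state would come early.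

Now to what the optimised saddle point looks like. The reacting atoms form a ring of five atoms, with the carbonyl group of the methyl ester s-cis to the C9-N7 bond, and the path has a single stage. For the carbon-carbon contact the calculation finds a C9-C3 distance of 2.30 Å at the transition state. Regarding this contact, the forecast of 2.45 Å for C9-C3 is 0.15 Å longer than the calculated value and counts as a hit. The nitrogen end of the ring shows an N2-C4 distance of 2.02 Å. The forecast of 2.20 Å for N2-C4 is 0.18 Å longer than the calculated value.

How far have the two bonds come at that point? A word on terms: by bond order is meant the Wiberg bond order in the IAO basis, by charge the IAO charge, at B3LYP-D3(BJ)/def2-SVP. Counted that way, C9-C3 has covered 33% of the way to its product bond order at the transition state, and N2-C4 has covered 46% of the way to its product bond order. As a single figure, the two forming bonds have made 39% of their change in bond order on average. On where the saddle point lies along the path, the blind forecast that the transition state would be early holds: the transition state is early.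

The charge flow between the two molecules can be read in the same analysis: partner A has taken up 0.11 e of charge at the transition state.

What remains is the height of the climb, and for that a convention is needed: energies are given in free energy (harmonic, 1 M) at M06-2X/def2-TZVP//B3LYP-D3(BJ)/def2-SVP in the gas phase, unless something else is named, and a barrier is counted from the separated molecules. The product side comes out with a reaction energy of -8.9 kcal/mol in free energy (harmonic, 1 M) between the separate, relaxed molecules of the two sides at M06-2X/def2-TZVP//B3LYP-D3(BJ)/def2-SVP in the gas phase. A look at the electronic part of the climb comes next: the 28.1 kcal/mol of electronic energy to distort partner A, the 9.5 kcal/mol of electronic energy to distort partner B and the electronic interaction energy of -24.3 kcal/mol between them add up to the barrier of 13.3 kcal/mol in electronic energy above the separated molecules at B3LYP-D3(BJ)/def2-SVP in the gas phase. With the thermal terms included, the cycloaddition faces a 33.4 kcal/mol barrier in free energy (harmonic, 1 M) above the separated molecules at M06-2X/def2-TZVP//B3LYP-D3(BJ)/def2-SVP in the gas phase. As to that height, the blind forecast of 22.0 kcal/mol for the barrier in free energy (harmonic, 1 M) above the separated molecules at M06-2X/def2-TZVP//B3LYP-D3(BJ)/def2-SVP in the gas phase lies 11.4 kcal/mol under the calculated value.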